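In the ring closure `O=[C:1]=[C:2](F)F.COC[C:5]#[C:6]C>>COC[C:5]1=[C:6](C)[C:2](F)(F)[C:1]1=O`, which of the two new carbon-carbon bonds comes first? The step drawn here, read from left to right, is a [2+2] cycloaddition of a ketene with an alkyne to a cyclobutenone. Partner A is `O=[C:1]=[C:2](F)F`, which bears C1 and C2, and partner B is `C[C:6]#[C:5]COC`, which bears C5 and C6. In partner A, C1 carries the oxygen and is double-bonded to C2, and C2 carries both fluorines. In partner B, C5 and C6 share a triple bond; C5 bears a methoxymethyl group and C6 a methyl group. The product contains a four-membered carbon ring with a ketone in it. Two bonds form, C2-C6 and C1-C5. C2-C1 drops to a single bond, and C5-C6 goes from a triple to a double bond. The carbon-oxygen bond and both carbon-fluorine bonds are drawn alike on both sides, and the methoxymethyl and methyl groups stay on C5 and C6 in the product. The drawings leave several things open. Do the two new bonds grow at one pace? Which partner hands electrons to the other? What does it cost to bend each partner into shape? How high is the barrier, and where does the step end?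

For the measure of bonding, the bond orders are of Wiberg's kind, in the IAO basis and the charges are IAO charges, at B3LYP-D3(BJ)/def2-SVP. The optimised structure has C2-C6 at 2.81 Å and C1-C5 at 1.96 Å at the transition state and a single imaginary frequency of 269i cm-1. Turning to bonding, the same structure has a C1-C5 bond order of 0.34 at the transition state and a C2-C6 bond order of 0.07. The drawn multiple bonds of the partners stand at a C2-C1 bond order of 1.50 and a C5-C6 bond order of 2.41. Counted against the whole path, C1-C5 has made 33% of its change in bond order, while C2-C6 has made 7% of its change in bond order. Along the path C1-C5 changes before C2-C6. The path runs in two stages through a single transition state, with no minimum between them. Of the stretching of the two forming bonds in the imaginary mode, C1-C5 makes up 93%. Where does the saddle point lie between reactants and product? This is an early transition state, and the two forming bonds have made 20% of their change in bond order on average at the transition state.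

Which way does charge move? Partner B has given up 0.25 e of charge at the transition state, and partner A has taken up 0.25 e of charge at the transition state. On the alkyne side, the path leads from C6 with a charge of -0.04 e at the reactant end of the path to C6 with a charge of 0.06 e at the transition state. Among the frontier orbitals, the gap from the HOMO of partner B to the LUMO of partner A at B3LYP-D3(BJ)/def2-SVP, 4.2 eV, is smaller than the gap from the HOMO of partner A to the LUMO of partner B at B3LYP-D3(BJ)/def2-SVP, 7.4 eV.

Energies come next, and unless something else is named, an energy here is an electronic energy at M06-2X/def2-TZVP on geometries from B3LYP-D3(BJ)/def2-SVP in the gas phase and a barrier is counted from the separated molecules. For the bending of the partners, the electronic distortion energy of partner B at B3LYP-D3(BJ)/def2-SVP in the gas phase, 2.9 kcal/mol, is smaller than that of partner A, 14.1 kcal/mol. The calculation sets beside this an electronic interaction energy of -17.2 kcal/mol between the two distorted partners at the transition state at B3LYP-D3(BJ)/def2-SVP in the gas phase. For the height of the step, the calculation gives a 4.1 kcal/mol barrier above the separated molecules, in electronic energy at M06-2X/def2-TZVP//B3LYP-D3(BJ)/def2-SVP in the gas phase. The step ends at a reaction energy that comes to -72.3 kcal/mol between the separate, relaxed molecules of the two sides, in electronic energy at M06-2X/def2-TZVP//B3LYP-D3(BJ)/def2-SVP in the gas phase.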